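`CS[C:8](=[S:4])[O:7][CH2:5][CH2:3]c1ccco1>>CS[C:8]([SH:4])=[O:7].c1coc([CH:3]=[CH2:5])c1`

`CS[C:8](=[S:4])[O:7][CH2:5][CH2:3]CC#N>>CS[C:8]([SH:4])=[O:7].N#CC[CH:3]=[CH2:5]`

Read from left to right, both reactions drawn here are of one class: each is a Chugaev elimination.

The 2-furyl member and the cyanomethyl member start from the same reacting core, a xanthate ester: C8 carries a methylthio group, a double bond to S4 and a single bond to O7, and O7 is joined to the methylene carbon C5. C5 is bonded to C3, and C3 bears H3. In each reaction the H3-S4 bond forms, while the H3-C3 bond and the C5-O7 bond break. C3-C5 rises to a double bond, O7-C8 rises to a double bond, and C8-S4 drops to a single bond. The reacting atoms S4, C8, O7, C5, C3 and H3 form a ring of six atoms at the transition state. The one group that differs stands directly on C3, an atom that gives up H3 and becomes an alkene carbon. The 2-furyl member has a furan ring bound there through the ring carbon next to the ring oxygen; the cyanomethyl member has a methylene carbon bearing a cyano group. One product is the same for both: a thioacid in which C8 keeps the methylthio group, holds a thiol group made of S4 and the former H3, and is double-bonded to O7. The other is an alkene, vinylfuran from the 2-furyl member and allyl cyanide from the cyanomethyl member.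

The geometries come from B3LYP-D3(BJ)/def2-SVP for both kinds of energy, the harmonic frequencies from the same level; for either member a barrier is the height above the reactant at its lowest located minimum; which barrier is the lower is said only for gaps over 1.0 kcal/mol; the numbers compared are barriers at B3LYP-D3(BJ)/def2-SVP in the gas phase; 298.15 K and 1 atm, ideal gas, are the conditions of the free energies.

In electronic energy the barrier is 39.8 kcal/mol for the 2-furyl member and 41.0 kcal/mol for the cyanomethyl member: the two lie 1.2 kcal/mol apart, and the 2-furyl member has the lower barrier.

The barriers in free energy are 34.5 kcal/mol for the 2-furyl member and 35.1 kcal/mol for the cyanomethyl member: the two lie 0.6 kcal/mol apart, too close to call.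

The change from electronic energy to free energy moves the 2-furyl member's barrier by -5.3 kcal/mol and the cyanomethyl member's by -5.9 kcal/mol; the gap between the two, counted as the cyanomethyl member's barrier less the 2-furyl member's, changes from +1.2 kcal/mol to +0.6 kcal/mol, by 0.6 kcal/mol.

Over 117 counted pairs, made of 137 reactions of this class, by size, the median move is 5.1 kcal/mol for a barrier and 0.7 kcal/mol for a gap, and eight gaps of ten move by 1.3 kcal/mol or less; among the 85 pairs with a called gap in electronic energy the order is the same in free energy for 71, the other way round for none and too close to call for 14; this pair is one of those counted.

When a further pair of the class is taken up, the gap in free energy is estimated as the gap in electronic energy, plus or minus 1.3 kcal/mol in eight cases of ten; a barrier by itself moves by 5.1 kcal/mol in the median, at least twice as far as a gap (0.7 kcal/mol); these numbers leave aside how near the harmonic treatment comes to the truth.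

This pair's own move of the gap, 0.6 kcal/mol, lies within the 1.3 kcal/mol that covers eight cases of ten; and the order that is called in electronic energy cannot be called in free energy.

How often such an estimate holds was counted on some computed cases of the class; for further cases it may hold less often.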